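`N[CH:1](C/[N:3]=[CH:6]/O)[NH2:8]`

Two bonds have to be made, N8-C6 and C1-N3, and one has to be broken, C1-N8, in this reaction: `N[CH:1](C/[N:3]=[CH:6]/O)[NH2:8]>>N[CH:1]1C[N:3]1[CH:6](O)[NH2:8]`. A class means here the same pattern of bonds that form, break or change their order, between the same elements; its members are steps of two public data sets, computed anew.

The reactant is a short open chain with no ring in it, and both molecules are drawn neutral. At one end of the chain stands C1, a carbon that carries one hydrogen and two amino groups. One of these has the labelled nitrogen N8, and the other has no label. C1 is also joined to a methylene carbon, and that methylene carbon is joined to N3. N3 is an imine nitrogen, double-bonded to C6. C6 stands at the other end of the chain and carries a hydroxyl group and one hydrogen.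

Now the changes, bond by bond. C1-N8 breaks, so the amino group with N8 leaves C1. N8-C6 forms, so that same amino group ends up on C6 and keeps its two hydrogens. C1-N3 forms, and this joins C1 to the imine nitrogen. C6-N3 drops to a single bond. At the saddle point the reacting atoms C1, N8, C6 and N3 form a ring of four atoms.

The product is an aziridine. Its new three-membered ring is made of C1, the methylene carbon and N3. C1 now bears the unlabelled amino group and one hydrogen, N3 bears C6 outside the ring, and C6 bears the hydroxyl group, the amino group with N8 and one hydrogen.

The geometries come from B3LYP-D3(BJ)/def2-SVP; the barriers, electronic energies in the gas phase, count from the minimum at the reactant end of the path. From B3LYP/def2-SVP to B3LYP-D3(BJ)/def2-SVP this step's barrier goes from 60.6 kcal/mol to 59.6 kcal/mol: by -1.0 kcal/mol. The class's own record, 101 steps computed alike: a median move of -0.6 kcal/mol, eight of ten from -1.7 kcal/mol to +0.2 kcal/mol: this step lies inside that span. A next step of this class computed alike: its barrier at B3LYP/def2-SVP plus the class's median, give or take 1.1 kcal/mol, is what to expect at B3LYP-D3(BJ)/def2-SVP: it held in eight of ten or more of these steps. This step's own sum, 60.0 kcal/mol, misses its barrier at B3LYP-D3(BJ)/def2-SVP by 0.4 kcal/mol: within the allowance; without the median added the miss is 1.0 kcal/mol; this step is itself among the 101 steps counted.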